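The forecaster's first thought on seeing `C1[N:7]([C@H](CN(c2ccc3cc(c(oc3c2)=O)-c2nc3n(c2)cc(nc3C)C)C1)C)CC.[CH3:5][Cl:2]>>CC[N@@+:7]1([CH3:5])CCN(c2ccc3cc(-c4cn5cc(C)nc(C)c5n4)c(=O)oc3c2)C[C@@H]1C.[Cl-:2]` was that two neutral molecules should become a cation and an anion. The change drawn is an SN2 attack on an alkyl halide by a tertiary amine. I read the drawing myself before going on. The substrate holds a six-membered ring with two nitrogens. N7 is one of them. It carries an ethyl group, and the ring carbon beside it carries a methyl group. In the chloromethane, C5 carries Cl2. N7-C5 forms. C5-Cl2 breaks. In the product, N7 is a cationic nitrogen with four carbon neighbours, and Cl2 is a chloride anion. I commit to that much.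

Now the forecaster's reasoning. The forecaster reasoned that N7 would attack C5 from the back side. The forecaster argued that the two ions would be held only by their own electrostatics. That should cost energy. The forecaster judged N7 to be electron-rich. Its lone pair was thought to stand clear of conjugation with the aryl system. The ethyl group and the ring methyl group should resist the incoming carbon and add to the barrier. The forecaster thought the large ring system could help the positive charge somewhat. Joining two molecules into one should add an entropy penalty on top of the electronic barrier. For the lengths, the forecaster expected C5-Cl2 to be stretched well past its normal length. It expected N7-C5 to be fairly well formed but short of a finished ammonium bond. The resistance at N7 should stretch that forming bond slightly.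

I need an energy now. Energies are gas-phase free energy (1 atm, 298 K, Grimme's treatment of low modes), counted from the isolated molecules, if nothing else is said. Energies and geometries stem from a neural network potential named OrbMol v2. How high is the climb? The computation returns a barrier of 43.4 kcal/mol. The blind guess of 36.0 kcal/mol for the barrier lay 7.4 kcal/mol too low. The path started from one starting conformer.

I turn to the geometry and begin with the angle. The saddle point has N7-C5-Cl2 at 179° in the transition structure. Bond orders come next. GFN2-xTB supplied charges and Wiberg bond orders. In the same structure I read N7-C5 with a bond order of 0.44 at the transition state and C5-Cl2 with a bond order of 0.48.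

Now the lengths, and N7-C5 is my next bond. The product side has N7-C5 at 1.50 Å at the path's end, and the computed saddle point has an N7-C5 distance of 1.93 Å at the saddle point. The guess of 1.98 Å for N7-C5 ended up 0.05 Å too long.

One bond remains, the carbon-chlorine bond. The reactant side has a C5-Cl2 length of 1.78 Å at the reactant end, and the computed saddle point has a C5-Cl2 separation of 2.35 Å in the transition state. The forecast of 2.42 Å for C5-Cl2 was 0.07 Å too long. The potential was trained to match ωB97M-V in def2-TZVPD.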